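`COC(OC)[C@@H:2](C)/[CH:1]=[CH:5]\[CH:8]=[CH2:7]`

The bond to be made is H2-C7 and the bond to be broken is H2-C2, in the reaction `COC(OC)[C@@H:2](C)/[CH:1]=[CH:5]\[CH:8]=[CH2:7]>>COC(OC)/[C:2](C)=[CH:1]/[CH:5]=[CH:8]\[CH3:7]`.

The step drawn here, read from left to right, is a [1,5]-sigmatropic hydrogen shift.

What is the reactant? It is an open chain of five carbons, C2, C1, C5, C8 and C7, with two conjugated double bonds. C2 is a stereocentre as drawn. The double bond between C1 and C5 is cis as drawn, with C2 and C8 on the same side of it. The bond between C5 and C8 is single, and the double bond between C8 and C7 ends the chain.

What sits at the two ends of the chain? C2 bears H2, a methyl group, a dimethoxymethyl group and C1. C7 is a methylene end, with two hydrogens of its own and C8 as its only carbon neighbour. C1, C5 and C8 each carry one hydrogen.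

Which bonds change along the chain? H2-C2 breaks and H2-C7 forms in the same step. C2-C1 rises to a double bond. C1-C5 drops to a single bond. C5-C8 rises to a double bond. C8-C7 drops to a single bond. The methyl group and the dimethoxymethyl group stay on C2, and the five carbons stay linked in the same sequence.

What is new in the product, `[CH3:7]/[CH:8]=[CH:5]\[CH:1]=[C:2](/C)C(OC)OC`? Its two double bonds now lie between C2 and C1 and between C5 and C8, and the second of these is cis as drawn, with C1 and C7 on the same side. C2 is now a doubly bonded carbon that bears the methyl group and the dimethoxymethyl group. C7 is now a methyl end that carries the former H2.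

B3LYP-D3(BJ)/def2-SVP for energies, geometries and harmonic frequencies alike, an ideal gas at 298.15 K and 1 atm; in this class one molecule passes through the saddle point, and barriers count from the reactant at its lowest located minimum. The Gibbs free energy of activation is the electronic barrier plus the changes in zero-point energy and thermal enthalpy, plus the entropy term, which is minus the temperature times the change in entropy. 34.2 kcal/mol in electronic energy, 32.8 kcal/mol in free energy: a correction of -1.4 kcal/mol. Four in five of 610 counted reactions of the class show a correction from -2.9 kcal/mol to -1.1 kcal/mol, median -1.9 kcal/mol; here it lies inside that range. For a further reaction of the class: its electronic barrier less 1.9 kcal/mol, margin 1.0 kcal/mol: enough in at least four of five counted reactions. Here: 32.3 kcal/mol with the median correction, 32.8 kcal/mol by the calculation: 0.5 kcal/mol apart, inside the margin.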